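In `N#CC[C:3]1=[CH:7][CH:6]=[CH:9][C@H:8]1[SiH3:4]>>N#CC[C@:3]1([SiH3:4])[CH:7]=[CH:6][CH:9]=[CH:8]1`, Si4-C3 forms. Si4-C8 breaks in the same step. As drawn, from left to right, this step is a [1,5]-sigmatropic shift of a silyl group around a cyclopentadiene ring. The reactant `N#CC[C:3]1=[CH:7][CH:6]=[CH:9][C@H:8]1[SiH3:4]` is a cyclopentadiene whose five ring carbons are C3, C7, C6, C9 and C8. Its two ring double bonds are C3-C7 and C6-C9, and a single bond, C7-C6, joins them. C8 is the one saturated ring carbon: it bears one hydrogen and the silyl group, and it is drawn with a defined configuration. Silicon atom Si4 carries three hydrogens, and all three stay on it through the step. C3 bears a cyanomethyl group, a methylene carbon that links the ring to the cyano group, and it has no hydrogen of its own. C7, C6 and C9 bear one hydrogen each. C3 and C8 are direct neighbours in the ring, and the bond between them is drawn single on both sides of the reaction. The other way round the ring, the chain runs from C8 through C9, C6 and C7 to C3. Along this chain every bond changes its order. C8-C9 rises to a double bond, and so does C7-C6. C3-C7 drops to a single bond, and so does C6-C9. The cyanomethyl group stays on C3, with its bonds as drawn in the reactant. In the product `N#CC[C:3]1([SiH3:4])[CH:7]=[CH:6][CH:9]=[CH:8]1`, C3 is the saturated ring carbon and bears both the silyl group and the cyanomethyl group, while C8 retains its one hydrogen and now belongs to a ring double bond. Both barriers are electronic energies in the gas phase, counted from the reactant at its lowest located minimum, on geometries from B3LYP-D3(BJ)/def2-SVP. -1.6 kcal/mol: by so much this step's barrier moves from B3LYP-D3(BJ)/def2-SVP, 15.4 kcal/mol, to ωB97M-V/def2-TZVP, 13.8 kcal/mol. Of its class 212 steps are computed alike: for them that move has a median of -1.7 kcal/mol, and eight of ten lie between -2.6 kcal/mol and -1.3 kcal/mol: this step lies inside that span. A next step of this class computed alike: its barrier at B3LYP-D3(BJ)/def2-SVP plus the class's median, give or take 0.9 kcal/mol, is what to expect at ωB97M-V/def2-TZVP: it held in eight of ten or more of these steps. Held against this step: the sum, 13.7 kcal/mol, lies 0.1 kcal/mol from the barrier at ωB97M-V/def2-TZVP, 13.8 kcal/mol: inside the allowance.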